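The groups on and next to the reacting atoms can be read straight off the drawing: `COC(=O)[C@@:6]12[N:4]=[N:10][C@@H:8]([N:3]=[N:11]1)[C:7](C)=[C:9]2SC>>COC(=O)[c:6]1[n:4][n:10][cH:8][c:7](C)[c:9]1SC.[N:3]#[N:11]`. As drawn, from left to right, this step is a retro-Diels-Alder loss of dinitrogen from the bicyclic adduct of an azine and an alkyne. C6 carries the methyl ester group and C8 a single hydrogen. Next door, C9 is bonded to C6 and carries a methylthio group, while C7 is bonded to C8 and carries a methyl group. The reactant is one molecule, a bicycle of eight ring atoms in which C6 and C8 are the bridgeheads. Three two-atom bridges join them: N4 on C6 with N10 on C8, N11 on C6 with N3 on C8, and C9 with C7; each bridge is a double bond. The product side holds two molecules. One is a pyridazine, a six-membered ring of C6, N4, N10, C8, C7 and C9 with its two nitrogens adjacent. The other is dinitrogen, made of N3 and N11. Two bonds break, C6-N11 and N3-C8, and that cuts the N3-N11 bridge out of the bicycle. No pair of atoms is joined on the product side that was apart in the reactant. N3-N11 rises to a triple bond. In the pyridazine ring, C6-N4, C6-C9, C8-N10 and C8-C7 gain double-bond character, and N4-N10 and C7-C9 give up part of theirs. A single level serves throughout, B3LYP-D3(BJ)/def2-SVP in the gas phase, for geometries and harmonic frequencies too; a reaction energy here is the product side's energy less the reactant side's, taken between the separate, relaxed molecules of the two sides; throughout this class one molecule becomes two; free energies are for ideal gases at 298.15 K, each species at 1 atm. For this step the calculation gives a reaction energy of -58.7 kcal/mol in electronic energy and of -71.8 kcal/mol in free energy: its correction is -13.1 kcal/mol. By itself the entropy term is -12.3 kcal/mol: each of the two products has translation and rotation of its own, where the one reactant had a single share; zero-point energy and thermal enthalpy make up the other -0.8 kcal/mol of the correction. Over 8,144 computed steps of every class in which one molecule becomes two (up to 24 non-hydrogen atoms), the median of the corrections is -15.1 kcal/mol and four in five fall between -17.1 kcal/mol and -13.3 kcal/mol; a step of an unknown class can go by this: take 15.1 kcal/mol off its electronic reaction energy, give or take 2.0 kcal/mol. The margin is too narrow for some kinds of splitting, though, which take off about 18 kcal/mol. The 44 steps counted for this class have their median correction at -13.4 kcal/mol, and four in five of the corrections lie between -14.2 kcal/mol and -13.1 kcal/mol; the step told here stands at the upper end of that range. To estimate the reaction energy in free energy of a further step of this class, take 13.4 kcal/mol off its electronic reaction energy and allow 0.8 kcal/mol, that range's farthest reach from its median; a margin here is on the correction alone, not on the reaction energy's own accuracy. For this step the count of molecules alone leads to -73.8 kcal/mol, the calculation to -71.8 kcal/mol: a gap of 2.0 kcal/mol, inside the count's margin of 2.0 kcal/mol. Worked with the class's median, -58.7 kcal/mol less 13.4 kcal/mol comes to -72.1 kcal/mol, 0.3 kcal/mol from the computed -71.8 kcal/mol, inside the class's margin of 0.8 kcal/mol; here the class's rule comes nearer.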